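Here is the step for today, and take a good look at it: `C[C:5]#[N+:4][O-:1].CN(C)[C:9]#[N:3]>>CN(C)[c:9]1[o:1][n:4][c:5](C)[n:3]1`. The step drawn here, read from left to right, is a 1,3-dipolar cycloaddition of a nitrile oxide to a nitrile. Which bonds have to be made? You need two new ones, C5-N3 and O1-C9. Which have to be broken? None outright: on the left, C5-N4 and N3-C9 are drawn as triple bonds, and on the right each of them is a bond of the ring. What are you starting from? The left-hand molecule is the nitrile oxide, with a methyl group on C5, the formal plus charge on N4 and the formal minus charge on O1. Its partner is the nitrile, where C9 bears a dimethylamino group and N3 is the terminal atom. And the product? It is one neutral molecule, an oxadiazole, a five-membered ring running O1, N4, C5, N3, C9 and back to O1. By reaction energy is meant the difference between the separate, relaxed molecules of the two sides; the energies are electronic, in the gas phase; the two levels differ in how the energy is computed, not in the structures: the geometries are those of B3LYP-D3(BJ)/def2-SVP. This step's reaction energy reads -64.7 kcal/mol at B3LYP-D3(BJ)/def2-SVP and -68.9 kcal/mol at ωB97M-V/def2-TZVP; that is a shift of -4.2 kcal/mol. For this class (66 counted steps), the shift has its median at -4.7 kcal/mol; -5.3 kcal/mol to -3.6 kcal/mol holds eight of ten; among those counted, this step lies inside that span. For a further step of this class, take 4.7 kcal/mol off its reaction energy at B3LYP-D3(BJ)/def2-SVP to estimate the one at ωB97M-V/def2-TZVP, give or take 1.1 kcal/mol (how far that span reaches from its median); it is the shift's spread that the margin measures: how near either level comes to the true value is another matter. On this step: -64.7 kcal/mol less 4.7 kcal/mol gives -69.4 kcal/mol; the value computed at ωB97M-V/def2-TZVP is -68.9 kcal/mol, 0.5 kcal/mol away, inside the margin.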